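`C[C:1](=[O:4])[C:6](c1ncco1)=[C:10]=[O:2].C1C[C:8](=[O:9])C1>>C[C:1]1=[C:6](c2ncco2)[C:10](=[O:2])[O:9][C:8]2(CCC2)[O:4]1`

`CC(C)[C:6]([C:1](C)=[O:4])=[C:10]=[O:2].C1C[C:8](=[O:9])C1>>CC(C)[C:6]1=[C:1](C)[O:4][C:8]2(CCC2)[O:9][C:10]1=[O:2]`

Taken from left to right as drawn, the one reaction is a [4+2] cycloaddition of an alpha-oxoketene with a carbonyl compound to a 1,3-dioxin-4-one and so is the other.

In the oxazol-2-yl member and in the isopropyl member alike, the ketone on the left-hand side is cyclobutanone, with C8 as its carbonyl carbon and O9 as its oxygen. The other molecule on the left-hand side is an alpha-oxoketene in each: C10 carries O2 and is double-bonded to C6, and C6 also carries an acetyl group, whose carbonyl carbon is C1 and whose oxygen is O4.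

The right-hand side of each reaction is a single molecule. It holds a new six-membered ring with two oxygens in it, and this ring shares one carbon with the four-membered ring of the old ketone. The atoms of the new ring are, in order, C1, C6, C10, O9, C8 and O4, and C8 is the shared carbon.

Two new bonds stand on the right-hand side: O4-C8 forms and C10-O9 forms. C1-C6 rises to a double bond. O4-C1 drops to a single bond, C6-C10 drops to a single bond and C8-O9 drops to a single bond. No pair of bonded atoms comes apart.

The one group that is changed stands on C6: an oxazol-2-yl ring in the oxazol-2-yl member, an isopropyl group in the isopropyl member. On the left-hand side, C6 is the carbon between C1 and C10. On the right-hand side, C6 is a ring atom, with the group outside the ring. On both sides the group sits on an atom whose bonds change, and that atom is next to C10, which gains a new bond to O9.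

Structures are not part of the comparison: reactants and products are those optimised at B3LYP-D3(BJ)/def2-SVP for both levels; one definition serves both members: right-hand side less left-hand side, taken between the separate, relaxed molecules of the two sides; reaction energies are ranked with their signs, the more negative being the lower, and not ranked at 1.0 kcal/mol or less apart; the four reaction energies are electronic energies, computed for the gas phase.

The reaction energies at B3LYP/def2-SVP are -24.0 kcal/mol (the oxazol-2-yl member) and -22.4 kcal/mol (the isopropyl member), so that the oxazol-2-yl member lies 1.6 kcal/mol lower.

At B3LYP-D3(BJ)/def2-SVP, -30.8 kcal/mol is computed as the reaction energy of the oxazol-2-yl member, -29.5 kcal/mol as that of the isopropyl member: the oxazol-2-yl member is lower in reaction energy by 1.3 kcal/mol.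

The difference, the isopropyl member's reaction energy less the oxazol-2-yl member's, is itself a reaction energy: that of a formal exchange, the isopropyl member's reaction run forwards and the oxazol-2-yl member's run backwards.

The oxazol-2-yl member's reaction energy shifts by -6.8 kcal/mol between B3LYP/def2-SVP and B3LYP-D3(BJ)/def2-SVP; the isopropyl member's shifts by -7.1 kcal/mol; the difference reads +1.6 kcal/mol at B3LYP/def2-SVP and +1.3 kcal/mol at B3LYP-D3(BJ)/def2-SVP and so changes by 0.3 kcal/mol.

For this class the count runs over 824 pairs, which draw on 468 reactions: the median shift of a reaction energy is 5.6 kcal/mol in size, the median change of a difference 0.5 kcal/mol; eight in ten differences change by 1.1 kcal/mol or less; ranking is possible at B3LYP/def2-SVP for 568 pairs: at B3LYP-D3(BJ)/def2-SVP the ranking comes out the same in 499, opposite in 1, too close to call in 68; this pair was itself counted.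

Given a further pair from this class, the difference at B3LYP/def2-SVP is kept as the estimate at B3LYP-D3(BJ)/def2-SVP, with 1.1 kcal/mol either way covering eight cases out of ten; in 499 of the 568 ranked pairs the lower member stays the same; the 0.5 kcal/mol of a difference compares with 5.6 kcal/mol for a reaction energy on its own: at least double; the accuracy of either level is not what these counts test.

Held against that rule, this pair's difference changes by 0.3 kcal/mol, within the rule's 1.1 kcal/mol; at B3LYP/def2-SVP as at B3LYP-D3(BJ)/def2-SVP, the lower reaction energy belongs to the oxazol-2-yl member.

How often such an estimate holds was counted on some computed cases of the class; for further cases it may hold less often.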